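The cyano member is drawn as `CO[C:6]([O:8][C@H:1](C#N)[CH:2]=[CH2:9])=[CH2:3]>>CO[C:6](=[O:8])[CH2:3][CH2:9]/[CH:2]=[CH:1]/C#N`, the trifluoromethyl member as `CO[C:6]([O:8][C@H:1](C(F)(F)F)[CH:2]=[CH2:9])=[CH2:3]>>CO[C:6](=[O:8])[CH2:3][CH2:9]/[CH:2]=[CH:1]/C(F)(F)F`. Taken from left to right as drawn, the one reaction is a Claisen-type [3,3]-sigmatropic rearrangement of an allyl vinyl or allyl aryl ether, sulfide or amine and so is the other.

One group separates the two reactions: the cyano member carries a cyano group on C1 where the trifluoromethyl member carries a trifluoromethyl group. On the left-hand side of each reaction stands an ether in which O8 joins C1 to C6. C1 also bears C2, the inner carbon of a vinyl group ending in the methylene C9, and C6 bears a methoxy group and a double bond to the methylene C3. On the right-hand side of each stands a methyl ester: O8 is now the carbonyl oxygen on C6, and an open chain runs from C6 through C3 and C9 to the alkene C2-C1. The right-hand side has a bond that the left-hand side lacks, C3-C9, and O8-C1 is gone. C6-O8 rises to a double bond, C1-C2 rises to a double bond, C3-C6 drops to a single bond, and C2-C9 drops to a single bond. In both members the changed group sits on C1: on the left-hand side on an atom of the breaking bond O8-C1, on the right-hand side on one end of the double bond C1-C2.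

Lower means further towards the negative; at 1.0 kcal/mol or less apart, two reaction energies are too close to call; a reaction energy is, for both members, the difference between the reactant and the product, each at its lowest located minimum, left-hand side subtracted from right-hand side; gas phase and electronic energy are common to the four reaction energies; reactants and products keep the structures optimised at B3LYP-D3(BJ)/def2-SVP, at whichever level their energy is computed. At B3LYP/def2-SVP the reaction energy of the cyano member is -44.5 kcal/mol and that of the trifluoromethyl member -38.5 kcal/mol; the difference comes to 6.0 kcal/mol, and the lower value belongs to the cyano member. The cyano member's reaction energy at B3LYP-D3(BJ)/def2-SVP amounts to -44.3 kcal/mol, the trifluoromethyl member's to -38.8 kcal/mol: a difference of 5.5 kcal/mol, and the cyano member lies lower. On paper, the trifluoromethyl member's reaction forwards and the cyano member's backwards add up to an exchange, whose energy is the trifluoromethyl member's reaction energy less the cyano member's. On going from B3LYP/def2-SVP to B3LYP-D3(BJ)/def2-SVP the reaction energy of the cyano member shifts by +0.2 kcal/mol, the one of the trifluoromethyl member by -0.3 kcal/mol: the difference goes from +6.0 kcal/mol to +5.5 kcal/mol, a change of 0.5 kcal/mol. Within the class (1,479 counted pairs from 1,517 reactions), one reaction energy shifts by 1.5 kcal/mol and a pair's difference by 0.7 kcal/mol (median sizes); in eight pairs out of ten the difference changes by 1.5 kcal/mol at most; a lower member can be named at B3LYP/def2-SVP in 1,088 pairs: at B3LYP-D3(BJ)/def2-SVP the same member is lower in 931, the other in 5, and the call is too close in 152; this pair was itself counted. In the case of one more pair from this class, no correction is applied: the difference at B3LYP/def2-SVP is taken over at B3LYP-D3(BJ)/def2-SVP, and eight times out of ten that misses by 1.5 kcal/mol or less; the ranking is kept in 931 of 1,088 ranked pairs; one reaction energy alone shifts by 1.5 kcal/mol in the median, at least double the 0.7 kcal/mol of a difference; the accuracy of either level is not what these counts test. For this pair the rule is off by 0.5 kcal/mol, a miss within the 1.5 kcal/mol that covers eight pairs in ten; at B3LYP/def2-SVP as at B3LYP-D3(BJ)/def2-SVP, the lower reaction energy belongs to the cyano member.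

How often such an estimate holds was counted on some computed cases of the class; for further cases it may hold less often.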